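Student: If somebody sees only the drawn structures of this step, how near can the guesses on barrier and transition state come to the calculation?

Tutor: Let us begin with what the forecaster could see. It had the two reactants, `C[N:9]=[C:1]=O` and `C[CH2:3][N:4]=O`, and the one product, `C[N:9]([C:1](=O)[CH2:3]C)[N:4]=O`. It was also told which bonds change, and at which level and in which medium the numbers would be asked. It saw no energy, no distance and no bond order.

The drawings themselves say this. C3 is bonded to N4 in the nitroso reactant, and N9 is doubly bonded to C1 in the other reactant. In the product C3 is bonded to C1 and N4 is bonded to N9. So C3-C1 forms, N4-N9 forms and C3-N4 breaks, and N9-C1 drops to a single bond. The four reacting atoms make a ring of four at the transition state.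

Now the reasoning. The forecaster judged a primary alkyl carbon to be a poor migrating group in a closed ring of four centres. It reasoned that such a carbon could take up partial charge of either sign only poorly, and that the ring would force awkward orbital overlap. The forecaster therefore expected a large barrier. It thought that a nucleophilic nitroso nitrogen and an electrophilic isocyanate carbon would ease the step somewhat. The forecaster expected energy to be released, and it reasoned that this would pull the transition state toward the reactants. It held that the breaking of a whole sigma bond to carbon would keep the transition state central. For the geometry, the forecaster pictured C3-N4 as clearly stretched beyond a normal single bond. It expected the new N4-N9 bond to be still long.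

Next, the saddle point as the calculation has it. The ring shows C3-C1 at 2.17 Å and N4-N9 at 1.90 Å and C3-N4 at 2.17 Å at the transition state. A word on terms is needed here: by bond order is meant the Wiberg bond order in the IAO basis, by charge the IAO charge, at B3LYP-D3(BJ)/def2-SVP on the data set's geometries. On how far each bond has come: C3-C1 has made 36% of its change in bond order at the transition state, N4-N9 has made 37% of its change in bond order, and C3-N4 has made 62% of its change in bond order. For the three as a group, on average the three forming and breaking bonds stand at 45% of their change in bond order. The bond N9-C1 is described in the calculation by a bond order of 1.60 for N9-C1.

The energies need a convention: unless something else is named, an energy here is an electronic energy at B3LYP-D3/TZVP in the gas phase, and a barrier is counted from the separate reactants, each as the data set optimised it on its own. The energies are the RGD1 data set's own, at B3LYP-D3/TZVP; the set assigned the saddle point to this reaction with a trained classifier and reports no path followed from it at a DFT level; bond orders and charges are ours, at B3LYP-D3(BJ)/def2-SVP on the data set's geometries. For the forward direction the calculation gives a barrier of 52.8 kcal/mol in electronic energy at B3LYP-D3/TZVP in the gas phase (above the separate reactants, each as the data set optimised it on its own). For the balance of the two sides it gives a reaction energy of -18.4 kcal/mol in electronic energy at B3LYP-D3/TZVP in the gas phase (between the molecules of the two sides, each as the data set optimised it on its own). For the way back it gives a reverse barrier of 71.2 kcal/mol in electronic energy at B3LYP-D3/TZVP in the gas phase (above the product as the data set optimised it on its own).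

Now the guesses, one at a time. On the height of the barrier: the blind forecast of 48.0 kcal/mol for the barrier in electronic energy at B3LYP-D3/TZVP in the gas phase (above the separate reactants, each as the data set optimised it on its own) came out 4.8 kcal/mol too low. On where the transition state lies: the blind forecast that the transition state would be central holds: the saddle point is central. On the new bond between the two nitrogen atoms: the blind forecast of 1.85 Å for N4-N9 at the transition state came out 0.05 Å too short, which counts as a hit. On the bond that breaks: the forecast of 2.05 Å for C3-N4 came out 0.12 Å too short, which counts as a hit.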